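`C[C:6]1(C)[O:4][CH:3]=[C:9]1C(F)F>>C[C:6](C)=[C:9](C(F)F)[CH:3]=[O:4]`

`CCC(=O)[C:9]1=[CH:3][O:4][C:6]1(C)C>>CCC(=O)[C:9]([CH:3]=[O:4])=[C:6](C)C`

Read from left to right, both reactions drawn here are of one class: each is a four-electron ring opening of a 2H-oxete.

One thing separates the two starting materials: the group on C9, a difluoromethyl group in the difluoromethyl member and a propanoyl group in the propanoyl member. Everything else in the drawings is shared. Each reactant is a four-membered ring of three carbons and one oxygen, running C3, O4, C6, C9 and back to C3. C6 carries two methyl groups, C3 carries one hydrogen, and C3 and C9 are joined by the ring's double bond. In both members one bond breaks, O4-C6, and the ring opens; no new bond joins two atoms that were apart. The drawn bonds shift along the chain: O4-C3 rises to a double bond, C9-C6 rises to a double bond, and C3-C9 drops to a single bond. The changed group hangs directly on C9, an atom of the ring double bond and the neighbour of C6, the carbon that parts from O4. In the difluoromethyl member C9 holds a carbon with two fluorines and one hydrogen; in the propanoyl member it holds a ketone carbonyl carbon bearing an ethyl group. Each product is an open chain, an aldehyde at C3 joined to C9, with a carbon-carbon double bond between C9 and C6 and the group on C9 intact.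

The kind of energy and the medium stay the same throughout: electronic energy, in the gas phase; a barrier means, for both members, the height above the reactant at its lowest located minimum; at 1.0 kcal/mol or less a gap counts as too close to call; both levels use one set of geometries, optimised at B3LYP-D3(BJ)/def2-SVP.

For the difluoromethyl member the barrier at M06-2X/def2-TZVP is 29.1 kcal/mol, for the propanoyl member it is 26.1 kcal/mol: the propanoyl member has the lower barrier, by 3.0 kcal/mol.

At ωB97M-V/def2-TZVP, the difluoromethyl member has a barrier of 26.3 kcal/mol and the propanoyl member one of 23.5 kcal/mol: the two lie 2.8 kcal/mol apart, and the propanoyl member has the lower barrier.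

From M06-2X/def2-TZVP to ωB97M-V/def2-TZVP the difluoromethyl member's barrier moves by -2.8 kcal/mol and the propanoyl member's by -2.6 kcal/mol: the gap (the propanoyl member's barrier less the difluoromethyl member's) goes from -3.0 kcal/mol to -2.8 kcal/mol and so moves by 0.2 kcal/mol.

Taking the counted pairs of the class together, 367 pairs of 263 reactions, the median size of a barrier's move is 2.6 kcal/mol, that of a gap's move 0.2 kcal/mol; 0.4 kcal/mol or less is the move of eight gaps in ten; the order that is called at M06-2X/def2-TZVP, in 295 pairs, stands at ωB97M-V/def2-TZVP in 287, is turned round in none and is too close to call in 8; this pair is one of those counted.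

If a further pair of this class is in question, carry the gap over from M06-2X/def2-TZVP to ωB97M-V/def2-TZVP unchanged and allow 0.4 kcal/mol, which covers eight cases of ten; the barriers themselves move at least twice as far: 2.6 kcal/mol in the median against 0.2 kcal/mol; what is counted is what the change of level does to a pair's gap, not the error of either level.

Worked on this pair: a move of 0.2 kcal/mol, within the allowance of 0.4 kcal/mol; the propanoyl member has the lower barrier at M06-2X/def2-TZVP and at ωB97M-V/def2-TZVP alike: the order holds.

How often such an estimate holds was counted on some computed cases of the class; for further cases it may hold less often.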